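Which groups sit on the reacting atoms? The step as drawn is `C[C:4](=O)[O:6]/[CH:3]=[N:7]/c1ccc(Br)cc1>>C[C:4](=O)[N:7](c1ccc(Br)cc1)[CH:3]=[O:6]`.

As drawn, from left to right, this step is a Mumm rearrangement.

What does the reactant carry? C4 is the carbonyl carbon of an acetyl group: it bears a methyl group and a carbonyl oxygen, and its remaining bond runs to O6. C3 bears one hydrogen and is bonded to O6 on one side and to N7 on the other. N7 carries a benzene ring with bromine para to the nitrogen. The reacting atoms form an open chain, C4, O6, C3, N7, with C4 and N7 at its ends. Neither molecule carries a formal charge.

What does the product carry at these atoms? N7 bears three carbon partners: C4 of the acetyl group, C3 of a formyl group, and the ring carbon of the bromophenyl group.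

Which bonds change? N7-C4 forms and O6-C4 breaks. C3-O6 rises to a double bond. C3-N7 drops to a single bond.

The barriers told here are electronic energies, all at B3LYP-D3(BJ)/def2-SVP; as its zero a barrier has the reactant at its lowest located minimum; a solvent model enters by single points alone, on the geometries optimised in the gas phase.

From a conductor-like polarizable continuum model of acetonitrile to the SMD (solvation model based on density) continuum model of acetonitrile this step's barrier goes from 22.1 kcal/mol to 21.3 kcal/mol: the change of model shifts the barrier by -0.8 kcal/mol.

Across the 155 steps counted in this class, the median shift of the barrier is -0.5 kcal/mol; eight of ten lie between -0.8 kcal/mol and -0.3 kcal/mol; this step belongs to those counted and lies at the lower edge of that span.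

If a further step of this class is in question, to get the barrier in the SMD model of acetonitrile, take 0.5 kcal/mol off the one in the conductor-like model of acetonitrile; the margin that goes with the estimate is 0.3 kcal/mol, the span's greatest distance from the median; the margin speaks of the shift alone and leaves open whether either model is right; the margin of this class is larger than half of its median shift (0.3 kcal/mol against 0.5 kcal/mol): in eight of ten counted steps the barrier shifts the same way, by -0.8 kcal/mol at one end and -0.3 kcal/mol at the other.

Worked through for this step, 22.1 kcal/mol less 0.5 kcal/mol equals 21.6 kcal/mol; the barrier computed in the SMD model of acetonitrile is 21.3 kcal/mol, a distance of 0.3 kcal/mol, inside the margin; had nothing been taken off, 0.8 kcal/mol would lie between the two.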